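Here is the step on the board: `CC[c:5]1o[cH:9][cH:4][cH:6]1.FC(F)C[CH:2]=[O:7]>>CC[C@:5]12O[C@H:9]([CH:4]=[CH:6]1)[C@@H:2](CC(F)F)[O:7]2`. Start with the bonds. C9-C2 and C5-O7 have to form, and these two new bonds join the partners. Nothing is drawn as breaking outright, yet the drawing changes elsewhere too: C2-O7 drops to a single bond, C9-C4 and C6-C5 drop to single bonds, and C4-C6 rises to a double bond. Where do these atoms stand? In the five-membered ring, C5 bears the ethyl group, C9 bears a hydrogen, and the ring oxygen is bonded to both of them. On the other partner, C2 carries the difluoroethyl chain and O7 is its oxygen. As drawn, from left to right, this step is a hetero-Diels-Alder reaction of a diene with a heterodienophile. At the transition state the reacting atoms form a ring of six atoms, and the shape is exo.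

Now the questions. How high is the barrier of this one saddle point? From which starting point do you count it? And what becomes of the number when the level of theory changes?

One convention before any energy: what follows is electronic energy at ωB97M-V/def2-TZVP on geometries from B3LYP-D3(BJ)/def2-SVP in the gas phase, with each barrier counted from the separated molecules, wherever nothing else is named. So how high? The calculation gives a 19.4 kcal/mol barrier above the separated molecules, in electronic energy at ωB97M-V/def2-TZVP//B3LYP-D3(BJ)/def2-SVP in the gas phase.

Where else can the count begin? The same saddle point also carries a 26.2 kcal/mol barrier above the complex of the two partners, in electronic energy at ωB97M-V/def2-TZVP//B3LYP-D3(BJ)/def2-SVP in the gas phase. How far apart do the two zeros lie on the geometries' own level? Counted from the complex of the two partners the barrier in electronic energy at B3LYP-D3(BJ)/def2-SVP in the gas phase is 9.0 kcal/mol higher than counted from the separated molecules. Keep basis-set superposition in mind: with a double-zeta basis, partners that sit close use each other's basis functions, so the complex and the saddle point both come out a few kcal/mol too low relative to the separated molecules.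

Now keep the geometries as they are and change the method that prices them. What do you get? The barrier in electronic energy above the separated molecules in the gas phase, always with the saddle point and the minima on both sides as optimised at B3LYP-D3(BJ)/def2-SVP, comes to 18.0 kcal/mol at B3LYP-D3(BJ)/def2-SVP, 23.1 kcal/mol at B3LYP/6-31G(d), 20.2 kcal/mol at ωB97X-D/6-311+G(d,p) and 19.4 kcal/mol at ωB97M-V/def2-TZVP. Take the level of the geometries as your yardstick and ask for each shift. With B3LYP-D3(BJ)/def2-SVP as the reference, B3LYP/6-31G(d)//B3LYP-D3(BJ)/def2-SVP gives a barrier, counted from the separated molecules, that is 5.1 kcal/mol higher, in electronic energy in the gas phase. Next, with B3LYP-D3(BJ)/def2-SVP as the reference, ωB97X-D/6-311+G(d,p)//B3LYP-D3(BJ)/def2-SVP gives a barrier, counted from the separated molecules, that is 2.2 kcal/mol higher, in electronic energy in the gas phase.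

Where does the step lead? The path ends with a 9.6 kcal/mol reaction energy between the minima at the two ends of the path, in electronic energy at B3LYP-D3(BJ)/def2-SVP in the gas phase. It also ends with a 3.0 kcal/mol reaction energy between the minima at the two ends of the path, in electronic energy at ωB97M-V/def2-TZVP//B3LYP-D3(BJ)/def2-SVP in the gas phase.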